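`C([N:9]1C[C@@H]2C[C@H](C[C@@H](N2C)C1)NC(N1c2ccccc2C(C1)(C)C)=O)C.[CH3:2][Br:1]`

Two bonds are at issue, N9-C2 and C2-Br1, in `C([N:9]1C[C@@H]2C[C@H](C[C@@H](N2C)C1)NC(N1c2ccccc2C(C1)(C)C)=O)C.[CH3:2][Br:1]>>CC[N@@+:9]1([CH3:2])C[C@H]2C[C@H](NC(=O)N3CC(C)(C)c4ccccc43)C[C@@H](C1)N2C.[Br-:1]`. In the substrate N9 is a ring nitrogen with the ethyl group and two ring carbons as its three neighbours, and C2 is the carbon of the bromomethane, bonded to Br1. The new bond is N9-C2, and C2-Br1 breaks. Both reactants are neutral as drawn; the products are a cation with a positive formal charge at N9, which now has four carbon neighbours, and the bromide anion. The other ring nitrogen with its methyl group and the urea side chain keep all their bonds. The change drawn is a halide displacement at carbon by a tertiary amine.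

How high is the barrier of this step, and what exactly does a quoted figure refer to? Which kind of energy is meant, and which zero? For what comes, barriers count from the separated molecules, in gas-phase electronic energy, if nothing else is said. Behind both geometries and energies stands the neural network potential OrbMol v2. In the calculation, this step has a barrier that comes to 20.0 kcal/mol above the separate molecules, in electronic energy. The barrier is that of a single initial conformer.

What happens to that figure once the vibrations enter? The treatment of low modes after Grimme gives each vibration an entropy between that of a harmonic oscillator and that of a free rotor, the softer the vibration the closer to the rotor, while zero-point energy and enthalpy stay harmonic. The barrier measured from the separate molecules goes up by 13.4 kcal/mol when free energy (298 K, 1 atm, low modes after Grimme) takes the place of electronic energy. The step then shows a barrier that comes to 33.4 kcal/mol above the isolated molecules, in free energy.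

From where is the barrier counted? Two molecules offer two zeros: the pair taken apart, and the pair held together at a minimum of its own. The second zero gives a barrier that comes to 26.2 kcal/mol above the partners' complex, in electronic energy. Put as a gap, from the complex of both partners the electronic barrier is 6.2 kcal/mol higher than from the separate molecules. For the other kind of energy the calculation finds a barrier that comes to 28.6 kcal/mol above the complex of the two partners, in free energy. The potential mimics ωB97M-V/def2-TZVPD.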